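`C[C:6](=O)[N:5](O)[C:4](=O)[OH:9]`

Let us put the bond changes on the board: C6-O9 forms, N5-C6 breaks and C4-O9 breaks. We read them off the labelled starting material `C[C:6](=O)[N:5](O)[C:4](=O)[OH:9]`. N5 carries three groups: a hydroxyl group, the acetyl carbon C6 and the carboxyl carbon C4. C4 in turn holds the hydroxyl oxygen O9. So O9, with its hydrogen still on it, has to leave C4 and arrive at C6, while C6 lets go of N5.

What falls out on the right is `C[C:6](=O)[OH:9]`, in which C6 now bears O9, and `O=[C:4]=[N:5]O`, in which N5 keeps its hydroxyl group and N5-C4 rises to a double bond.

If we trace the reacting atoms round, C6 to N5, N5 to C4, C4 to O9 and O9 back to C6, we count four. At the saddle point these four atoms form a ring of four.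

We found the saddle point and the minima on both sides of it at B3LYP-D3(BJ)/def2-SVP in the gas phase. The other two levels we have are single points on those structures.

Now the questions for the board. How high is the climb over this four-membered arrangement? And how does that height move when we hand the same structures to another level?

Here we need a convention: unless something else is named, an energy here is an electronic energy at B3LYP-D3(BJ)/def2-SVP in the gas phase, and a barrier is counted from the minimum at the reactant end of the path.

For the climb itself, the calculation gives a 62.1 kcal/mol barrier in electronic energy above the minimum at the reactant end of the path at B3LYP-D3(BJ)/def2-SVP in the gas phase. Going on to the second level, we obtain a 64.2 kcal/mol barrier in electronic energy above the minimum at the reactant end of the path at M06-2X/def2-TZVP//B3LYP-D3(BJ)/def2-SVP in the gas phase. With the third level the calculation gives a 61.6 kcal/mol barrier in electronic energy above the minimum at the reactant end of the path at ωB97M-V/def2-TZVP//B3LYP-D3(BJ)/def2-SVP in the gas phase.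

Next we look at where the path ends, at the two fragments. At the geometry's own level we find a reaction energy of 24.1 kcal/mol in electronic energy between the minima at the two ends of the path at B3LYP-D3(BJ)/def2-SVP in the gas phase. The second level gives a reaction energy of 24.8 kcal/mol in electronic energy between the minima at the two ends of the path at M06-2X/def2-TZVP//B3LYP-D3(BJ)/def2-SVP in the gas phase. The third level gives a reaction energy of 24.1 kcal/mol in electronic energy between the minima at the two ends of the path at ωB97M-V/def2-TZVP//B3LYP-D3(BJ)/def2-SVP in the gas phase.

That leaves the shifts in the barrier, in the same order of levels. For the second level, set against B3LYP-D3(BJ)/def2-SVP, M06-2X/def2-TZVP//B3LYP-D3(BJ)/def2-SVP raises the barrier, counted from the minimum at the reactant end of the path, by 2.1 kcal/mol, both in electronic energy in the gas phase. For the third, set against B3LYP-D3(BJ)/def2-SVP, ωB97M-V/def2-TZVP//B3LYP-D3(BJ)/def2-SVP moves the barrier, counted from the minimum at the reactant end of the path, by 0.5 kcal/mol, which counts as about the same, both in electronic energy in the gas phase.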